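`CC[S@:8](=O)COC(C)=O.C[C:2](=[O:7])[O:5][OH:9]`

Which bonds have to be made and broken in this step, with S8-O9 and H9-O7 to form and O9-H9 and O9-O5 to break, and what barrier does the calculation give for it: `CC[S@:8](=O)COC(C)=O.C[C:2](=[O:7])[O:5][OH:9]>>CC[S@:8](=O)(COC(C)=O)=[O:9].C[C:2]([OH:7])=[O:5]`? As drawn, from left to right, this step is an oxidation of a sulfoxide to a sulfone by a peracid. The barrier is computed for the neutral sulfoxide and the neutral peracid in the gas phase, so it gives no rate, and this step alone does not show how a sulfoxide compares with its sulfide. The sulfoxide `CC[S@:8](=O)COC(C)=O` carries at S8 an ethyl group, an oxygen drawn with a double bond, and a methylene carbon whose other neighbour is the single-bonded oxygen of an acetate ester. The peracid `C[C:2](=[O:7])[O:5][OH:9]` is peracetic acid: C2 bears a methyl group, O7 by a double bond and O5 by a single bond, and O5 is joined to O9, which bears H9. S8 receives O9, whose links to O5 and H9 both break, and H9 goes over to O7. C2-O7 drops to a single bond and O5-C2 rises to a double bond. The sulfone `CC[S:8](=O)(=[O:9])COC(C)=O` has S8 with two oxygens drawn with double bonds, O9 being the new one, and acetic acid `C[C:2](=[O:5])[OH:7]` has the former H9 on O7 as its hydroxyl group. The geometries come from B3LYP-D3(BJ)/def2-SVP; the barriers, electronic energies in the gas phase, count from the separated molecules. The barrier of this step: 3.8 kcal/mol at B3LYP-D3(BJ)/def2-SVP; 16.0 kcal/mol at ωB97M-V/def2-TZVP; the move, +12.2 kcal/mol. The class's own record, 44 steps computed alike: a median move of +11.9 kcal/mol, eight of ten from +11.0 kcal/mol to +13.0 kcal/mol: this step lies inside that span. For a next step of this class computed alike, add the class's median to its barrier at B3LYP-D3(BJ)/def2-SVP and allow 1.1 kcal/mol either way for the barrier at ωB97M-V/def2-TZVP: eight of ten or more of the counted steps lay inside. Two distances for this step: 12.2 kcal/mol between its barriers at B3LYP-D3(BJ)/def2-SVP and at ωB97M-V/def2-TZVP as they stand, 0.3 kcal/mol once the median is added (15.7 kcal/mol): the latter is within the allowance. This step is itself among the 44 steps counted.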